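`c1n[cH:7][n:4][n:1]1[CH3:6]`

N4-H6 to make and C6-H6 to break, as drawn: `c1n[cH:7][n:4][n:1]1[CH3:6]>>c1n[cH:7][nH:4][n+:1]1[CH2-:6]`. This step is classed by the bonds that change in it: a hydrogen-nitrogen bond forms and a carbon-hydrogen bond breaks; the other members are steps that start from one molecule, taken from two public data sets and computed anew, that share this pattern. The sorting looks at the changing bonds and at which of them share an atom, at nothing beyond in the molecule; the members hold up to 9 non-hydrogen atoms. The reactant, `[CH3:6][n:1]1cn[cH:7][n:4]1`, is a methyl triazole: a five-membered ring of three nitrogens and two carbons. Going round from the methyl-bearing nitrogen, the ring reads N1, N4, C7, an unlabelled nitrogen, an unlabelled carbon, and back to N1. N1 carries the methyl group, whose carbon is C6. N4 bears neither hydrogen nor substituent as drawn, and C7, its other ring neighbour, is a carbon with one hydrogen. H6 starts as one of the three hydrogens on C6. C6 and N4 share no bond with each other; both are bonded to N1, so H6 passes between two atoms that are two bonds apart. The step involves one molecule and no partner, and the product is an isomer of the reactant. In the product, `[CH2-:6][n+:1]1cn[cH:7][nH:4]1`, the new bond is N4-H6: N4 now bears a hydrogen, C6 is a methylene end with two hydrogens and a formal negative charge, and N1 bears a formal positive charge. Both barriers are electronic energies in the gas phase, counted from the minimum at the reactant end of the path, on geometries from B3LYP-D3(BJ)/def2-SVP. The barrier of this step: 74.4 kcal/mol at B3LYP/def2-SVP; 74.1 kcal/mol at B3LYP-D3(BJ)/def2-SVP; the move, -0.3 kcal/mol. Among the 223 steps of its class computed alike the median move is -0.2 kcal/mol; between -0.6 kcal/mol and +0.2 kcal/mol lie eight of ten: this step lies inside that span. The class's median move is small, -0.2 kcal/mol, so it is the allowance that counts; for a next step of this class computed alike, add the class's median to its barrier at B3LYP/def2-SVP and allow 0.4 kcal/mol either way for the barrier at B3LYP-D3(BJ)/def2-SVP: in the class itself that held for eight of ten or more of the steps. Left as it stands, this step's 74.4 kcal/mol at B3LYP/def2-SVP lies 0.3 kcal/mol from its barrier at B3LYP-D3(BJ)/def2-SVP; the class's median added gives a sum of 74.2 kcal/mol, 0.1 kcal/mol away: within the allowance. This step is one of the 223 steps counted.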